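The bonds at stake stand in the drawn reaction, `C[C:8]#[N+:3][C-:9](C1CCCC1)[C:6](C)=[O:4]>>C[c:8]1[n:3][c:9](C2CCCC2)[c:6](C)[o:4]1`: one new bond, C8-O4, has to be made, and none has to be broken outright. The other changes are changes of order. C6-O4 is drawn double on the left and drops to a single bond in the ring on the right. C9-C6 is drawn single on the left and rises to a double bond. C8-N3 is drawn triple on the left and is a ring bond on the right. C8 carries a methyl group and is bonded to N3; N3 is bonded to C9, which bears the cyclopentyl group and is bonded to C6; C6 carries a methyl group and O4. The left-hand structure has a positive formal charge on N3 and a negative one on C9, and the right-hand structure has no formal charges. The product is a five-membered ring holding one nitrogen and one oxygen.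

The step drawn here, read from left to right, is a ring closure of a C-acyl nitrile ylide to an oxazole.

How high is the barrier of this closure, what becomes of that number from one kind of energy to the next, and from which minimum is it counted? The energies need a common frame: the level is ωB97M-V/def2-TZVP//B3LYP-D3(BJ)/def2-SVP in the gas phase and the energies are given in electronic energy, unless something else is named; a barrier is counted from the reactant at its lowest located minimum. The saddle point of the closure carries a 3.2 kcal/mol barrier in electronic energy above the reactant at its lowest located minimum at ωB97M-V/def2-TZVP//B3LYP-D3(BJ)/def2-SVP in the gas phase. With zero-point energy, the closure carries a 2.6 kcal/mol barrier in electronic energy with zero-point energy above the reactant at its lowest located minimum at ωB97M-V/def2-TZVP//B3LYP-D3(BJ)/def2-SVP in the gas phase. Enthalpy is the next kind of energy, and the calculation gives the closure a 2.4 kcal/mol barrier in enthalpy above the reactant at its lowest located minimum at ωB97M-V/def2-TZVP//B3LYP-D3(BJ)/def2-SVP in the gas phase. Free energy in the harmonic treatment comes next, with a 1.8 kcal/mol barrier in free energy (harmonic, 1 atm) above the reactant at its lowest located minimum at ωB97M-V/def2-TZVP//B3LYP-D3(BJ)/def2-SVP in the gas phase. Going from electronic energy to free energy (harmonic, 1 atm) at B3LYP-D3(BJ)/def2-SVP in the gas phase lowers the barrier, counted from the reactant at its lowest located minimum, by 1.4 kcal/mol. The treatment of the low modes is a further choice, and it gives a 2.4 kcal/mol barrier in free energy (low modes after Grimme, 1 atm) above the reactant at its lowest located minimum at ωB97M-V/def2-TZVP//B3LYP-D3(BJ)/def2-SVP in the gas phase. The standard state of a free energy for dissolved species is the reference concentration at which each species is counted. On that footing the closure carries a 1.8 kcal/mol barrier in free energy (harmonic, 1 M) above the reactant at its lowest located minimum at ωB97M-V/def2-TZVP//B3LYP-D3(BJ)/def2-SVP in the gas phase, and with the other treatment of the low modes, a 2.4 kcal/mol barrier in free energy (low modes after Grimme, 1 M) above the reactant at its lowest located minimum at ωB97M-V/def2-TZVP//B3LYP-D3(BJ)/def2-SVP in the gas phase.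

The minimum at the reactant end of the path is a starting point of its own. Counted from there, the saddle point carries a 1.3 kcal/mol barrier in electronic energy above the minimum at the reactant end of the path at ωB97M-V/def2-TZVP//B3LYP-D3(BJ)/def2-SVP in the gas phase.

Where does the step lead? The closure has a -52.5 kcal/mol reaction energy in electronic energy between the minima at the two ends of the path at ωB97M-V/def2-TZVP//B3LYP-D3(BJ)/def2-SVP in the gas phase. The same closure has a -44.5 kcal/mol reaction energy in electronic energy between the minima at the two ends of the path at B3LYP-D3(BJ)/def2-SVP in the gas phase.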